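Question: which bonds change in this step, and what barrier does the calculation give for it?

In `C[N+:2](=[CH2:4])[C-:7](C=O)[CH:3]=[O:6]>>C[N:2]1[CH2:4][O:6][CH:3]=[C:7]1C=O`, C7 carries two formyl groups, one of them made up of C3 and O6, and N2, bonded to C7, carries a methyl group and the methylene carbon C4. As drawn, from left to right, this step is a ring closure of an acyl azomethine ylide to a 4-oxazoline.

The reactant bears a formal positive charge on N2 and a formal negative charge on C7, and N2-C4 and C3-O6 are drawn as double bonds. C4-O6 forms and closes a five-membered ring of N2, C4, O6, C3 and C7. N2-C4 drops to a single bond, C3-O6 drops to a single bond, and C7-C3 rises to a double bond. The product `CN1COC=C1C=O` is neutral, with both formal charges gone.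

Barriers are heights above the reactant at its lowest located minimum; no structure was relaxed in a solvent model: each such model acts on the gas-phase geometries as they are; every barrier here is an electronic energy at B3LYP-D3(BJ)/def2-SVP. For this step the calculation gives a barrier of 10.8 kcal/mol in the gas phase and of 11.2 kcal/mol in a conductor-like polarizable continuum model of acetonitrile: the change of medium shifts the barrier by +0.4 kcal/mol. Among the steps counted for the class, 43 in all, the same change of medium shifts the barrier by +1.2 kcal/mol in the median, and by +0.4 kcal/mol to +2.0 kcal/mol in eight of ten; this step belongs to those counted and lies at the lower edge of that span. Turning to a further step of this class, the class's rule gives that step's barrier in the conductor-like model of acetonitrile as the one in the gas phase plus 1.2 kcal/mol, plus or minus 0.8 kcal/mol (so far does the span reach from its median); the margin is as wide as the shift scatters in the class and says nothing of a model's accuracy; the margin of this class is larger than half of its median shift (0.8 kcal/mol against 1.2 kcal/mol): in eight of ten counted steps the barrier shifts the same way, by +0.4 kcal/mol at one end and +2.0 kcal/mol at the other. For the step at hand, 10.8 kcal/mol plus 1.2 kcal/mol gives 12.0 kcal/mol; the barrier computed in the conductor-like model of acetonitrile is 11.2 kcal/mol; the two lie 0.8 kcal/mol apart, inside the margin; without the 1.2 kcal/mol of the rule the gap is 0.4 kcal/mol, the smaller of the two: here the 1.2 kcal/mol takes the estimate further off.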